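Before anything is computed, what can the drawings be trusted to tell? Take one member as drawn: `CC(C)[N:3]=[N+:5]=[N-:9].FC(F)(F)OC[C:1]#[CH:4]>>CC(C)[n:3]1[n:5][n:9][cH:4][c:1]1COC(F)(F)F`. The azide `CC(C)[N:3]=[N+:5]=[N-:9]` has N3 on the carbon of its group, N5 in the middle and N9 at the free end. The alkyne `[CH:4]#[C:1]COC(F)(F)F` has a hydrogen on C4, while C1 bears a methylene arm that leads through oxygen to a trifluoromethyl group. Two bonds form, N3-C1 and N9-C4. The product `CC(C)n1nncc1COC(F)(F)F` has a five-membered ring of three nitrogens and two carbons, with the group from the azide and the arm from the alkyne on adjacent atoms of the ring.

The alkyne is the same in every member. What differs is the group on N3, and that group stands on one atom of the forming N3-C1 bond. The isopropyl group attaches through a carbon that bears two methyl groups. In `COC[N:3]=[N+:5]=[N-:9]` N3 sits on a methylene carbon whose other neighbour is the oxygen of a methoxy group. In `C=CC[N:3]=[N+:5]=[N-:9]` N3 again sits on a methylene carbon, and a carbon-carbon double bond begins at the next atom. In `N#Cc1ccc([N:3]=[N+:5]=[N-:9])cc1` N3 sits directly on a benzene ring, with a cyano group on the opposite ring carbon. Three members attach N3 to a saturated carbon, two of them through a methylene; the fourth attaches it to a ring carbon.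

What should such differences do to the barrier? The forecaster reasoned that two effects would decide the order, the electronic tuning of the azide and the room the group would take up beside C1. The forecaster expected that the 4-cyanophenyl group would pull density from the azide and make it the better acceptor, and that its flat ring would cost little room. The forecaster judged that this member would have the lowest barrier. It reasoned that the oxygen of the methoxymethyl group would withdraw density inductively and that this member should come next. The allyl group was expected to act as a neutral case in third place. The forecaster argued that the isopropyl member would have the highest barrier, with two methyl groups pressing on the forming N3-C1 bond and the strongest electron release of the set.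

Is that order right? Only numbers can say, and a number needs a convention. What follows is electronic energy at ωB97M-V/def2-TZVP on geometries from B3LYP-D3(BJ)/def2-SVP in the gas phase, with each barrier counted from the separated molecules, wherever nothing else is named. How high, then, do the four barriers stand? The blind forecast that the barriers would rise in the order the 4-cyanophenyl member, the methoxymethyl member, the allyl member and the isopropyl member does not hold: in rising order of the barrier in electronic energy above the separated molecules at ωB97M-V/def2-TZVP//B3LYP-D3(BJ)/def2-SVP in the gas phase: the allyl member, 16.0 kcal/mol, and the isopropyl member, 16.6 kcal/mol, and the methoxymethyl member, 16.7 kcal/mol, about the same; the 4-cyanophenyl member, 18.3 kcal/mol. How wide is the gap between them? The span comes out as a range of 2.3 kcal/mol between the lowest and the highest value of the barrier in electronic energy above the separated molecules at ωB97M-V/def2-TZVP//B3LYP-D3(BJ)/def2-SVP in the gas phase in the series.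

Which other quantity moves from member to member alongside the barrier? Start with the two ends of the reaction, reactants and product. In rising order of the reaction energy in electronic energy between the separate, relaxed molecules of the two sides at ωB97M-V/def2-TZVP//B3LYP-D3(BJ)/def2-SVP in the gas phase: the allyl member, -78.4 kcal/mol, and the isopropyl member, -77.8 kcal/mol, and the methoxymethyl member, -77.4 kcal/mol, about the same; the 4-cyanophenyl member, -71.9 kcal/mol.

That compares only the start and the finish of the path. What has to be known next is the state of the bonds at the saddle point, and for that the measures need naming. The bond orders are of Wiberg's kind, in the IAO basis and the charges are IAO charges, at B3LYP-D3(BJ)/def2-SVP. Where on the path does the saddle point lie? The transition state is early in all four members. How far have the bonds come, in numbers? The two forming bonds have made 22% of their change in bond order on average at the transition state of the isopropyl member, and the two forming bonds have made 22% of their change in bond order on average at the transition state of the allyl member. In the same terms, the two forming bonds have made 23% of their change in bond order on average at the transition state of the methoxymethyl member, and the two forming bonds have made 23% of their change in bond order on average at the transition state of the 4-cyanophenyl member.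

Can an average hide two bonds at unequal stages? Each bond has to be asked about apart. Take N3-C1. In rising order of the length of N3-C1 at the transition state: the methoxymethyl member, 2.20 Å, and the allyl member, 2.21 Å, and the isopropyl member, 2.21 Å, about the same; the 4-cyanophenyl member, 2.26 Å. Now take N9-C4, the bond to the carbon that bears hydrogen. In rising order of the length of N9-C4 at the transition state: the 4-cyanophenyl member, 2.08 Å; the allyl member, 2.13 Å, and the isopropyl member, 2.13 Å, and the methoxymethyl member, 2.13 Å, about the same. How evenly do the two bonds change? In rising order of the synchronicity at the transition state: the 4-cyanophenyl member, 0.89; the allyl member, 0.95, and the isopropyl member, 0.95, and the methoxymethyl member, 0.95, about the same. For three members the question has a plain answer: at the transition state of the methoxymethyl member, N9-C4 and N3-C1 are about equally far along; N9-C4 and N3-C1 are about equally far along at the transition state of the isopropyl member; at the transition state of the allyl member, N9-C4 and N3-C1 are about equally far along.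

Finally, where does the charge stand at the saddle point? Begin at the free end of the azide. In rising order of the charge on N9 at the transition state: the isopropyl member, -0.17 e, and the allyl member, -0.16 e, and the methoxymethyl member, -0.15 e, about the same; the 4-cyanophenyl member, -0.12 e. At the other azide end the calculation places -0.21 e on N3 at the transition state of the isopropyl member and -0.18 e on N3 at the transition state of the 4-cyanophenyl member. The alkyne carbon with the hydrogen holds -0.20 e on C4 at the transition state of the isopropyl member and -0.18 e on C4 at the transition state of the 4-cyanophenyl member. And the carbon with the arm holds -0.04 e on C1 at the transition state of the isopropyl member and -0.02 e on C1 at the transition state of the 4-cyanophenyl member.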